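How far can the median of a class stand in for one of its members? Let us take a single case and go through it slowly, starting where you start with a pencil: at the drawings.

The reactant is `C#[C:6][CH2:8][N:1](N=C)[CH3:9]`. Look at N1. It holds three groups: the methylene C8, which leads on to the alkyne carbon C6; the methyl carbon C9, which bears H9; and a nitrogen that is doubly bonded to a terminal methylene. The products are `C=N[N+:1](=[CH2:9])[CH2-:8]` and `C#[CH:6]`. What has to happen between the two drawings? C8-C6 breaks, and the two-carbon alkyne unit is set free. C9-H9 breaks too, and that hydrogen ends on the departing carbon, where C6-H9 forms. N1 is left with a formal positive charge, and C8 with a formal negative one. Follow the reacting atoms round, from H9 to C6, C8, N1, C9 and back to H9, and you count a ring of five atoms at the transition state.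

Now, to which class does this case belong, and over what are that class's numbers counted?

The members of the class share this much: C6-H9 forms, C8-C6 and C9-H9 break, and C8-N1 and C9-N1 change their bond order, from one reactant molecule, in the RGD1 data set, computed anew at B3LYP-D3(BJ)/def2-SVP. Nothing else is shared by rule. The numbers of the class are counted over 43 of the reactions of this class from the RGD1 data set that we have computed anew, each with a path of our own that joins its two ends.

Begin with geometry. How stretched is the breaking carbon-carbon bond at these saddle points? The spread runs from a 10th-percentile C8-C6 length of 2.18 Å at the transition states of the class to a 90th-percentile C8-C6 length of 2.70 Å. For the new bond to hydrogen the card has a 90th-percentile C6-H9 length of 1.53 Å.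

What does the card say for our own molecule, and where does its saddle point lie? Take the three bonds one at a time. For the new bond to hydrogen, the class card's estimate of 1.47 Å for C6-H9 at the transition state, made without this reaction, came out 0.32 Å too long. For the carbon-carbon bond, the class card's estimate of 2.61 Å for C8-C6 at the transition state, made without this reaction, came out 0.57 Å too long. For the hydrogen's old bond, the class card's estimate of 1.35 Å for C9-H9 at the transition state, made without this reaction, came out 0.55 Å too short. The optimised saddle point itself has 1.15 Å for C6-H9 and 2.04 Å for C8-C6 and 1.90 Å for C9-H9 at the transition state.

Lengths of different bonds are awkward to set side by side, and bond orders help you there; bond orders are Wiberg bond orders in the IAO basis, at B3LYP-D3(BJ)/def2-SVP. Which of the changes has come further? By that measure, at the transition state, C6-H9 is further along than C8-C6, and C6-H9 and C9-H9 are about equally far along at the transition state. As for its place on the path, this is a late transition state.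

Only now do we turn to energies, and you need the convention: unless something else is named, an energy here is an electronic energy at ωB97M-V/def2-TZVP on geometries from B3LYP-D3(BJ)/def2-SVP in the gas phase, and a barrier is counted from the minimum at the reactant end of the path. What is the anchor? The forty-three barriers give a median barrier of the class of 83.9 kcal/mol in electronic energy above the minimum at the reactant end of the path. Toward the top of the spread stands a 90th-percentile barrier of the class of 90.5 kcal/mol.

How good is such a card when it is tested on its own reactions? That test yields a mean absolute error of 5.2 kcal/mol for the card's own estimate of the barrier in electronic energy (the median of the other members), each member left out in turn. A count goes with it: for 28% of the members the left-out estimate lies within two kcal/mol of the calculated barrier.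

And for our molecule? Here the class card's estimate of 84.1 kcal/mol for the barrier in electronic energy above the minimum at the reactant end of the path at ωB97M-V/def2-TZVP//B3LYP-D3(BJ)/def2-SVP in the gas phase, made without this reaction, came out 7.3 kcal/mol too high. For the path itself the calculation finds a 76.8 kcal/mol barrier in electronic energy above the minimum at the reactant end of the path at ωB97M-V/def2-TZVP//B3LYP-D3(BJ)/def2-SVP in the gas phase. At the far end of that path you arrive at a reaction energy of 59.4 kcal/mol in electronic energy between the minima at the two ends of the path at ωB97M-V/def2-TZVP//B3LYP-D3(BJ)/def2-SVP in the gas phase.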